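Take nothing on trust, the drawing included. At the reactant end of the path the molecule is `Cc1ccc([C:1](=[O:3])[CH2:9][SiH3:2])cc1`. Read it atom by atom. A benzene ring carries a methyl group on one carbon and, on the carbon opposite, the carbonyl carbon C1. C1 holds a double bond to O3 and a single bond to the methylene carbon C9. C9 in turn carries Si2, which bears three hydrogens. O3 and Si2 are joined by no bond as drawn: the way from one to the other runs over C1 and C9.

The whole step as drawn is `Cc1ccc([C:1](=[O:3])[CH2:9][SiH3:2])cc1>>Cc1ccc([C:1]([O:3][SiH3:2])=[CH2:9])cc1`. As drawn, from left to right, this step is a 1,3-shift of a silyl group from carbon to oxygen. On the right of the arrow Si2 stands on O3, and C9 has become a methylene end, double-bonded to C1. The ring and its methyl group are the same on both sides. Compare the two sides. Si2-O3 forms and Si2-C9 breaks. C1-O3 drops to a single bond, and C9-C1 rises to a double bond. The atoms to keep in view are O3, C1, C9 and Si2.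

A drawing is silent on distances and energies; for those the calculation has to speak. Terms first, then numbers: the setting, unless another is named: electronic energy, B3LYP-D3(BJ)/def2-SVP, the gas phase, with a barrier measured from the minimum at the reactant end of the path. And one word on the bonds: by bond order is meant the Wiberg bond order in the IAO basis.

Si2 is the atom to watch. How far from O3 does it stand, and what order has Si2-C9? 2% into the stretch of the path in which the bonds change, the electronic energy at B3LYP-D3(BJ)/def2-SVP in the gas phase stands at 7.4 kcal/mol above the minimum at the reactant end of the path; Si2-O3 is 2.52 Å long (bond order 0.07), Si2-C9 is 1.93 Å long (0.86).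

Where do Si2-O3 and Si2-C9 stand in the middle of the stretch? 50% into that stretch the energy stands at 26.5 kcal/mol; Si2-O3 is 2.01 Å long (bond order 0.31), Si2-C9 is 2.12 Å long (0.64). The point at 50% of that stretch is not the path's end: its energy stands 30.3 kcal/mol above the minimum at the product end of the path. The calculation gives a -3.8 kcal/mol reaction energy at B3LYP-D3(BJ)/def2-SVP in the gas phase, in electronic energy, between the minima at the two ends of the path.

Where, then, does the transition state lie? The transition state is reached at 62% of the stretch of the path in which the bonds change. How far have the bonds changed there? At the transition state the two forming and breaking bonds stand, on average, at 55% of their change in bond order; under 40% counts as early and over 60% as late, so it is central; the per cent of the stretch measures something else, the place on the way. The path runs in one stage.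

How high is the pass that the step has to cross? The calculation finds a barrier of 30.0 kcal/mol at B3LYP-D3(BJ)/def2-SVP in the gas phase, in electronic energy, above the minimum at the reactant end of the path. Beside it stands a barrier of 26.0 kcal/mol at ωB97M-V/def2-TZVP//B3LYP-D3(BJ)/def2-SVP in the gas phase, in electronic energy, above the minimum at the reactant end of the path.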